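`C[C:5](C)([C:3](=O)O)[C:7](C)(N)[CH3:4]`

As someone who makes molecules, I start with what sits on the two central carbons. C5 carries two methyl groups and a carboxylic acid group, whose carbon is C3. Its neighbour C7 carries an amino group, one plain methyl group and a second methyl group whose carbon is C4. Neither C5 nor C7 bears a hydrogen, and the two are joined by a single bond. So the nitrogen stands on one of these carbons and the acid on the next.

The step as drawn is `C[C:5](C)([C:3](=O)O)[C:7](C)(N)[CH3:4]>>C[C:5](C)=[C:7](C)N.O=[C:3](O)[CH3:4]`.

Read across the arrow, one molecule gives two. The acid group leaves and takes a methyl group with it, while the nitrogen stays on its carbon in the other fragment. C4-C3 forms as a new bond. C5-C3 breaks. C7-C4 breaks as well. C5-C7 rises to a double bond. The reacting atoms form a ring of four atoms in the transition state: C3, C5, C7 and C4.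

The forecaster reasoned that a methyl group moving through so tight a ring with no pi system to help would be about the least favourable shift one could draw. It expected a barrier to match. The forecaster argued that the amino group on C7 would serve as the donor and the carbonyl on C3 as the acceptor. It expected C7-C4 to stretch first, with the nitrogen lone pair helping to push the methyl onto C3. C5-C3 should let go only once C3 had become tetrahedral. The forecaster pictured the event as two stages passing over one saddle. It expected the bonds to be about midway through their changes at the crossing point, with the transition state sitting centrally between reactant and products.

With those thoughts set down, I turn to the computed path, starting from the reactant end. The level is B3LYP-D3(BJ)/def2-SVP in the gas phase and the energies are given in electronic energy, unless something else is named; a barrier is counted from the minimum at the reactant end of the path. The bond orders are of Wiberg's kind, in the IAO basis.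

The first thing a chemist asks is how high the climb is. For the climb itself the calculation gives a barrier of 72.7 kcal/mol in electronic energy above the minimum at the reactant end of the path at B3LYP-D3(BJ)/def2-SVP in the gas phase. Beside it stands a barrier of 76.2 kcal/mol in electronic energy above the minimum at the reactant end of the path at ωB97M-V/def2-TZVP//B3LYP-D3(BJ)/def2-SVP in the gas phase. The blind forecast of 68.0 kcal/mol for the barrier in electronic energy above the minimum at the reactant end of the path at B3LYP-D3(BJ)/def2-SVP in the gas phase was 4.7 kcal/mol too low.

Where on the way does the top sit, and what do the bonds look like there? The transition state lies at 40% of the stretch of the path in which the bonds change. At that top the thing to read is the set of distances across the ring. At 40% of the stretch of the path in which the bonds change the electronic energy at B3LYP-D3(BJ)/def2-SVP in the gas phase is 72.7 kcal/mol above the minimum at the reactant end of the path, with C4-C3 at 1.97 Å (bond order 0.53), C5-C3 at 1.56 Å (0.87), C7-C4 at 2.41 Å (0.21). Placing that top on the path, the blind forecast that the transition state would be central holds: judged by how far the bond changes have come, the transition state is central. Now set the bonds at the top side by side. At the transition state, C5-C3 is less advanced than C7-C4, and C4-C3 is further along than C5-C3 at the transition state.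

Do the bonds move together or one after the other? Each bond has its own mark on the stretch. C7-C4 reaches half of its change at 27% of the stretch of the path in which the bonds change; C4-C3 reaches half of its change at 39% of that stretch; C5-C3 reaches half of its change at 75% of that stretch. The sequence: the blind forecast that C7-C4 would change before C5-C3 along the path holds: along the path C5-C3 lags behind C7-C4. Along the path C5-C3 lags behind C4-C3. The blind forecast that the path would run in two stages does not hold: along the path the bonds change in one stage.

The next place to look is the far edge of the stretch, and the pair to watch there is C5 and C3. At 100% of the stretch of the path in which the bonds change the electronic energy at B3LYP-D3(BJ)/def2-SVP in the gas phase is 27.4 kcal/mol above the minimum at the reactant end of the path, with C4-C3 at 1.51 Å (bond order 0.98), C5-C3 at 2.32 Å (0.14), C7-C4 at 2.81 Å (0.00). The point at 100% of that stretch is not the path's end: its energy stands 18.4 kcal/mol above the minimum at the product end of the path. The whole step comes to a 9.0 kcal/mol reaction energy in electronic energy between the minima at the two ends of the path at B3LYP-D3(BJ)/def2-SVP in the gas phase.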